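Look at the ring of `C[C:3]1(N)[NH:4][NH:1][O:9][CH2:5]1` with me and read what sits on its atoms. It is a ring of five atoms as drawn, and you can walk round it: C3, N4, N1, O9, C5, and home to C3. C3 carries a methyl group and an amino group. C5 is a plain methylene, bonded on one side to C3 and on the other to O9. N4 and N1 each carry one hydrogen.

What has to happen? The products are `C[C:3](N)=[CH2:5]` and `[H]/[N:4]=[NH+:1]/[O-:9]`. C3-N4 breaks and C5-O9 breaks. C3-C5 rises to a double bond, and N1-N4 rises to a double bond in the fragment of three heavy atoms that leaves.

What would you say with nothing but these drawings? A forecaster who saw only the structures expected a single stage. It reasoned that a species with only one of the two bonds broken would have nothing left to do but break the other. On the sequence, the forecaster reasoned that a stretching C3-N4 would put positive character on C3, which the amino group should steady through its lone pair. The forecaster thought that stretching C5-O9 would leave an unsubstituted primary carbon with no such help, so it expected C3-N4 to change before C5-O9. The forecaster judged that the trade of two sigma bonds for a pi bond and a charge-separated fragment should cost energy, so it expected a late transition state. For the barrier, the forecaster argued that such ring cleavages should be costly, and that the amino group and the weak bonds between the heteroatoms of the ring should ease the cost somewhat.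

Now walk along the path. Two conventions come along: energies are given in electronic energy at B3LYP-D3(BJ)/def2-SVP in the gas phase, unless something else is named, and a barrier is counted from the minimum at the reactant end of the path, and by bond order is meant the Wiberg bond order in the IAO basis.

Stop at a point on the reactant side and look at the two ring bonds: at 26% of the stretch of the path in which the bonds change the electronic energy at B3LYP-D3(BJ)/def2-SVP in the gas phase is 27.0 kcal/mol above the minimum at the reactant end of the path, with C3-N4 at 1.89 Å (bond order 0.66), C5-O9 at 1.73 Å (0.75).

Where is the top? In the calculation, the transition state lies at 48% of the stretch of the path in which the bonds change. As to its character, the blind forecast that the transition state would be late does not hold: judged by how far the bond changes have come, the transition state is central.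

How high is that top? The path itself has a 35.0 kcal/mol barrier in electronic energy above the minimum at the reactant end of the path at B3LYP-D3(BJ)/def2-SVP in the gas phase. Right beside it belongs the second level, which gives a 45.9 kcal/mol barrier in electronic energy above the minimum at the reactant end of the path at ωB97M-V/def2-TZVP//B3LYP-D3(BJ)/def2-SVP in the gas phase. Set against the path's own value, the blind forecast of 39.0 kcal/mol for the barrier in electronic energy above the minimum at the reactant end of the path at B3LYP-D3(BJ)/def2-SVP in the gas phase came out 4.0 kcal/mol too high.

Go over the top and stop once again, with your eye on the same two bonds: at 75% of the stretch of the path in which the bonds change the electronic energy at B3LYP-D3(BJ)/def2-SVP in the gas phase is 26.9 kcal/mol above the minimum at the reactant end of the path, with C3-N4 at 2.38 Å (bond order 0.13), C5-O9 at 2.25 Å (0.16).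

Is there any resting place between the two ends? The blind forecast that the path would run in one stage holds: the path runs in one stage.

And which of the two breaking bonds goes ahead of the other? For each you can ask where its change reaches the midpoint: C3-N4 is half changed at 42% of the stretch of the path in which the bonds change, and C5-O9 is half changed at 47% of that stretch. Concerning the sequence, the blind forecast that C3-N4 would change before C5-O9 along the path stays open: the calculation does not settle it.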